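Take the two molecules and look at what sits on the reacting atoms: a cyclopropyl ring on one nitrogen, a trifluoromethyl group on the other, and two hydrogens on each of the two carbon ends. Write the step out and you have `C1CC1[N+:2](=[CH2:9])[O-:3].FC(F)(F)[N:7]=[CH2:5]>>FC(F)(F)[N:7]1[O:3][N:2](C2CC2)[CH2:9][CH2:5]1`.

As drawn, from left to right, this step is a 1,3-dipolar cycloaddition of a nitrone to an imine. This way round is one of two ways in which these two partners could add; calculation alone does not settle which way such partners take in an experiment.

What do you have on the left? One molecule, `[CH2:9]=[N+:2]([O-:3])C1CC1`, is the nitrone: N2 carries a formal positive charge, is double-bonded to the methylene end C9, and is single-bonded to O3, which carries a formal negative charge. The other, `[CH2:5]=[N:7]C(F)(F)F`, is the imine: N7 is double-bonded to the methylene end C5, and neither atom carries a formal charge. And on the right? You have a single molecule, `FC(F)(F)[N:7]1[CH2:5][CH2:9][N:2](C2CC2)[O:3]1`, with a saturated five-membered ring running N7, O3, N2, C9, C5, and it has no formal charges. Which bonds are new? Two bonds form: C9-C5 joins the two methylene ends, and O3-N7 joins the oxygen to the imine nitrogen. Which are gone? No pair of atoms comes apart: C9-N2 drops to a single bond, and C5-N7 drops to a single bond.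

By reaction energy is meant the difference between the separate, relaxed molecules of the two sides; the energies are electronic, in the gas phase; one set of geometries, optimised at B3LYP-D3(BJ)/def2-SVP, serves both levels. From B3LYP-D3(BJ)/def2-SVP to B3LYP-D3(BJ)/def2-TZVP this step's reaction energy goes from -0.4 kcal/mol to 6.2 kcal/mol, a shift of +6.6 kcal/mol; so the reaction energy changes sign with the level. Within the class, over 73 counted steps, the median shift is +7.7 kcal/mol, with eight of ten between +6.9 kcal/mol and +9.6 kcal/mol; this step is not among those counted; it lies under that span. With a further step of this class in hand, the reaction energy at B3LYP-D3(BJ)/def2-TZVP is estimated as the one at B3LYP-D3(BJ)/def2-SVP plus 7.7 kcal/mol, usually to within 1.9 kcal/mol, as far as that span reaches from the median; that margin is on the change of level alone. For this step the rule yields -0.4 kcal/mol plus 7.7 kcal/mol, that is 7.3 kcal/mol; the value computed at B3LYP-D3(BJ)/def2-TZVP is 6.2 kcal/mol, 1.1 kcal/mol away, inside the margin; a step beyond the span's end nearer the median can still lie inside the margin, which is the span's longer side.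

How often such an estimate holds was counted on some computed cases of the class; for further cases it may hold less often.

B3LYP-D3(BJ)/def2-TZVP puts this step's reaction energy too high: on the same geometries ωB97M-V/def2-TZVP gives -2.9 kcal/mol. Whether the step is uphill or downhill therefore depends on the level.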